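How high is the barrier of the step `CCC[C:9]#[N+:3][S-:5].[CH2:6]=[CH2:2]>>CCC[C:9]1=[N:3][S:5][CH2:2][CH2:6]1`, and how does that height depend on the kind of energy quoted? C9 bears a propyl chain and is bonded to N3. N3 carries the formal positive charge and S5, the end of the chain, carries the formal negative charge. C6 and C2 are the two methylene ends of the alkene and bear hydrogen alone. As drawn, from left to right, this step is a 1,3-dipolar cycloaddition of a nitrile sulfide to an alkene. The bonds C9-C6 and S5-C2 form, C9-N3 drops from a triple to a double bond, and C6-C2 drops to a single bond. The product is a five-membered ring.

The forecaster reasoned that the negative charge on the large soft sulfur would leave the dipole poorly stabilised and high in energy. The forecaster concluded that this dipole should react readily with the alkene. The forecaster thought the propyl chain would have almost no influence on the barrier. For the reaction energy, the forecaster argued that two new sigma bonds would replace two pi bonds. It reasoned that a weakly bound dipole would end as a ring of ordinary bonds.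

For all that comes next, the level is ωB97M-V/def2-TZVP//B3LYP-D3(BJ)/def2-SVP in the gas phase and the energies are given in electronic energy, unless something else is named; a barrier is counted from the separated molecules. The starting figure for the step is a barrier of 8.5 kcal/mol in electronic energy above the separated molecules at ωB97M-V/def2-TZVP//B3LYP-D3(BJ)/def2-SVP in the gas phase. On the height of this climb, the blind forecast of 11.0 kcal/mol for the barrier in electronic energy above the separated molecules at ωB97M-V/def2-TZVP//B3LYP-D3(BJ)/def2-SVP in the gas phase lies 2.5 kcal/mol over the calculated value.

Zero-point energy brings the next figure, a barrier of 9.7 kcal/mol in electronic energy with zero-point energy above the separated molecules at ωB97M-V/def2-TZVP//B3LYP-D3(BJ)/def2-SVP in the gas phase. Going from electronic energy to electronic energy with zero-point energy at B3LYP-D3(BJ)/def2-SVP in the gas phase raises the barrier, counted from the separated molecules, by 1.2 kcal/mol. The enthalpy of activation is the enthalpy difference between the saddle point and the separated molecules, with zero-point and thermal energy counted in. The step shows a barrier of 9.0 kcal/mol in enthalpy above the separated molecules at ωB97M-V/def2-TZVP//B3LYP-D3(BJ)/def2-SVP in the gas phase. Going from electronic energy to enthalpy at B3LYP-D3(BJ)/def2-SVP in the gas phase moves the barrier, counted from the separated molecules, by 0.5 kcal/mol, which counts as about the same. Entering the free energy brings a barrier of 20.3 kcal/mol in free energy (harmonic, 1 atm) above the separated molecules at ωB97M-V/def2-TZVP//B3LYP-D3(BJ)/def2-SVP in the gas phase. Going from electronic energy to free energy (harmonic, 1 atm) at B3LYP-D3(BJ)/def2-SVP in the gas phase raises the barrier, counted from the separated molecules, by 11.8 kcal/mol. The treatment of the low modes brings a barrier of 20.6 kcal/mol in free energy (low modes after Grimme, 1 atm) above the separated molecules at ωB97M-V/def2-TZVP//B3LYP-D3(BJ)/def2-SVP in the gas phase. The standard state comes next, with a barrier of 18.4 kcal/mol in free energy (harmonic, 1 M) above the separated molecules at ωB97M-V/def2-TZVP//B3LYP-D3(BJ)/def2-SVP in the gas phase. With both the low modes and the standard state treated, the step shows a barrier of 18.7 kcal/mol in free energy (low modes after Grimme, 1 M) above the separated molecules at ωB97M-V/def2-TZVP//B3LYP-D3(BJ)/def2-SVP in the gas phase.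

The step leads to a reaction energy in electronic energy between the minima at the two ends of the path at ωB97M-V/def2-TZVP//B3LYP-D3(BJ)/def2-SVP in the gas phase that comes to -47.4 kcal/mol. The geometry level has a reaction energy in electronic energy between the minima at the two ends of the path at B3LYP-D3(BJ)/def2-SVP in the gas phase that comes to -39.7 kcal/mol. The two sides also show a reaction energy in electronic energy between the separate, relaxed molecules of the two sides at ωB97M-V/def2-TZVP//B3LYP-D3(BJ)/def2-SVP in the gas phase that comes to -51.2 kcal/mol. The blind forecast of -52.0 kcal/mol for the reaction energy in electronic energy between the separate, relaxed molecules of the two sides at ωB97M-V/def2-TZVP//B3LYP-D3(BJ)/def2-SVP in the gas phase lies 0.8 kcal/mol under the calculated value and counts as a hit.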